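Which bonds have to be made and broken in `C[C:5](=O)/[C:7](N)=[C:1](/C)[OH:2]>>C[C:1]#[C:7]N.C[C:5](=O)[OH:2]`, with C5-O2 to be made and C7-C5 and C1-O2 to be broken, and what barrier does this step have in two kinds of calculation, set among the steps of its class? A carbon-oxygen bond forms, a carbon-carbon bond breaks, a carbon-oxygen bond breaks and a carbon-carbon double bond becomes a triple bond: this step and the other members of its class, steps that start from one molecule, taken from a public data set and computed anew, share this pattern of bonds. In the steps of one class the same bonds change and the same ones share an atom; the members have at most 10 non-hydrogen atoms. The reactant is one open chain of five carbons, with the double bond C7-C1 and the carbonyl carbon C5 next to it. C1 carries a methyl group and the hydroxyl oxygen O2. C7 carries an amino group and C5, and C5 in turn carries a methyl group and its carbonyl oxygen, which completes an acetyl group on C7. As drawn, O2 and C5 stand cis across C7-C1. The reacting atoms are C1, O2, C5 and C7, and at the saddle point they form a ring of four atoms. O2 passes from C1 to C5, C5 parts from C7, and the one molecule comes apart into two. C7-C1 rises to a triple bond in an ynamine, where C1 bears its methyl group and C7 its amino group beside that triple bond. The other product is acetic acid, in which C5 now bears the hydroxyl oxygen O2 next to its carbonyl oxygen and methyl group. Both barriers are electronic energies in the gas phase, counted from the minimum at the reactant end of the path, on geometries from B3LYP-D3(BJ)/def2-SVP. This step's barrier is 74.6 kcal/mol at B3LYP/def2-SVP and 75.0 kcal/mol at B3LYP-D3(BJ)/def2-SVP: it moves by +0.4 kcal/mol. The class's own record, 87 steps computed alike: a median move of +0.1 kcal/mol, eight of ten from -0.6 kcal/mol to +0.7 kcal/mol: this step lies inside that span. A small median move, +0.1 kcal/mol: the allowance is what to mind; what carries over to a next step computed alike is the barrier at B3LYP/def2-SVP plus the class's median, with an allowance of 0.7 kcal/mol, as an estimate of the barrier at B3LYP-D3(BJ)/def2-SVP: eight of ten or more of the counted steps lay inside. This step's own barriers, 74.6 kcal/mol at B3LYP/def2-SVP and 75.0 kcal/mol at B3LYP-D3(BJ)/def2-SVP, differ by 0.4 kcal/mol; the sum with the median, 74.7 kcal/mol, is 0.3 kcal/mol off, within the allowance. This step is one of the 87 steps counted.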